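Look at the drawing with me, and start with the groups on the reacting atoms: `C[N+:1](C)([O-:9])[CH2:2][CH2:8]C(=O)C(F)(F)F>>C[N:1](C)[OH:9].O=C(C(F)(F)F)[CH:8]=[CH2:2]`.

As drawn, from left to right, this step is a Cope elimination.

What do you find on the left? You have one molecule, `C[N+:1](C)([O-:9])[CH2:2][CH2:8]C(=O)C(F)(F)F`, an amine oxide with no net charge. Its nitrogen, N1, carries a formal positive charge, and O9, the oxygen bonded to it, carries a formal negative charge. Two methyl groups sit on N1, and its remaining bond goes to the methylene carbon C2. Next to C2 stands C8. And what does C8 hold? It bears H8, a second hydrogen and a ketone carbonyl group, and the far side of that carbonyl group has a trifluoromethyl group on it.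

Now turn to the right. How many molecules stand there? Two, and neither has a formal charge. One is `C[N:1](C)[OH:9]`, a hydroxylamine that holds N1, O9 and H8. The other is `[CH2:2]=[CH:8]C(=O)C(F)(F)F`, an enone that holds C2 and C8, with the trifluoromethyl ketone on C8 and C2 as its methylene end.

Which bond is new? H8-O9 forms. Which bonds are gone? H8-C8 breaks, and C2-N1 breaks. What happens between the two carbons? C8-C2 rises to a double bond.

The level is B3LYP-D3(BJ)/def2-SVP in the gas phase, for geometries and harmonic frequencies too; in this class one molecule becomes two; both reaction energies are differences between the separate, relaxed molecules of the two sides, product side less reactant side; each species counts as an ideal gas at 1 atm, 298.15 K.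

This step has an electronic reaction energy of 13.4 kcal/mol; in free energy it stands at -5.2 kcal/mol: a correction of -18.6 kcal/mol.

One molecule ends as two, so vibration has turned into free motion: the entropy term alone comes to -15.6 kcal/mol; the remaining -3.0 kcal/mol of the correction comes from zero-point energy and thermal enthalpy.

Taking every class together, over 8,144 computed steps in which one molecule becomes two, none larger than 24 non-hydrogen atoms, the correction has a median of -15.1 kcal/mol, and four in five lie between -17.1 kcal/mol and -13.3 kcal/mol; so a step of no known class is estimated by its electronic reaction energy less 15.1 kcal/mol, with 2.0 kcal/mol as the margin. The margin is too narrow for some kinds of splitting, though, which take off about 18 kcal/mol.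

Among 66 counted steps of this class the median correction is -17.1 kcal/mol; -18.4 kcal/mol to -16.2 kcal/mol holds four in five; this step lies under that range.

The finer rule puts the reaction energy in free energy of a further step of the class at its electronic reaction energy less 17.1 kcal/mol, margin 1.3 kcal/mol, that range's farthest reach from its median; the two margins come from how far the corrections scatter; the error of the level itself is in neither.

This step by the coarser rule: -1.7 kcal/mol, against -5.2 kcal/mol from the calculation, a gap of 3.5 kcal/mol, outside that rule's margin of 2.0 kcal/mol.

With the class known, 13.4 kcal/mol less 17.1 kcal/mol comes to -3.7 kcal/mol, which leaves 1.5 kcal/mol to the computed -5.2 kcal/mol, outside the class's margin of 1.3 kcal/mol; on this step the class's rule is the closer of the two.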